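Let us put the two molecules on the board and read them as drawn. One is `C=C[C:7]([CH:3]=[CH2:5])=[O:1]`: a carbonyl carbon, C7, that carries O1 as its doubly bonded oxygen and a vinyl group on each side. One of these vinyl groups is C3 with its methylene end C5; the other vinyl group stays a spectator on C7. The second molecule is `C1C[CH:2]=[CH:4]1`, a ring of four carbons in which C2 and C4 share the double bond and two methylene groups close the ring.

Now we look at the product, `C=C[C:7]1=[CH:3][CH2:5][C@H:4]2CC[C@H:2]2[O:1]1`. C5-C4 forms and O1-C2 forms, so two new bonds tie the ends of the chain O1, C7, C3, C5 to the two alkene carbons. Along that chain, C7-O1 drops to a single bond, C3-C7 rises to a double bond, and C5-C3 drops to a single bond. In the small ring, C4-C2 drops to a single bond. The carbocycle of four carbons is still there in the product, now joined along C4-C2 to a new ring that holds O1, and the spectator vinyl group still hangs on C7. At the saddle point the reacting atoms form a ring of six atoms, and the approach is endo.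

What remains open is a matter of energy. How high is the barrier for this step, and how does the number depend on the level at which we ask? Before any value goes on the board, the convention: energies are given in electronic energy at B3LYP-D3(BJ)/def2-SVP in the gas phase, unless something else is named, and a barrier is counted from the separated molecules. The saddle point and the minima on both sides were optimised at that level, and every other level is a single point on those structures.

At the geometry's own level we have a barrier in electronic energy above the separated molecules at B3LYP-D3(BJ)/def2-SVP in the gas phase that comes to 12.0 kcal/mol. For the step as a whole the calculation finds a reaction energy of -38.9 kcal/mol in electronic energy between the separate, relaxed molecules of the two sides at B3LYP-D3(BJ)/def2-SVP in the gas phase.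

We change the basis set next, and we obtain a barrier in electronic energy above the separated molecules at B3LYP-D3(BJ)/def2-TZVP//B3LYP-D3(BJ)/def2-SVP in the gas phase that comes to 15.3 kcal/mol. Set against the starting value, going from B3LYP-D3(BJ)/def2-SVP to B3LYP-D3(BJ)/def2-TZVP//B3LYP-D3(BJ)/def2-SVP, in electronic energy in the gas phase, raises the barrier, counted from the separated molecules, by 3.3 kcal/mol. The companion value for the whole step is a reaction energy of -32.1 kcal/mol in electronic energy between the separate, relaxed molecules of the two sides at B3LYP-D3(BJ)/def2-TZVP//B3LYP-D3(BJ)/def2-SVP in the gas phase.

Then the other pair of levels. Here we write down a barrier in electronic energy above the separated molecules at M06-2X/6-31G(d)//B3LYP-D3(BJ)/def2-SVP in the gas phase that comes to 14.9 kcal/mol. As for the shift, going from B3LYP-D3(BJ)/def2-SVP to M06-2X/6-31G(d)//B3LYP-D3(BJ)/def2-SVP, in electronic energy in the gas phase, raises the barrier, counted from the separated molecules, by 2.9 kcal/mol. Beside it stands a reaction energy of -42.3 kcal/mol in electronic energy between the separate, relaxed molecules of the two sides at M06-2X/6-31G(d)//B3LYP-D3(BJ)/def2-SVP in the gas phase.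

One level is left, and it yields a barrier in electronic energy above the separated molecules at M06-2X/def2-TZVP//B3LYP-D3(BJ)/def2-SVP in the gas phase that comes to 17.5 kcal/mol. The computed counterpart for the two sides is a reaction energy of -37.8 kcal/mol in electronic energy between the separate, relaxed molecules of the two sides at M06-2X/def2-TZVP//B3LYP-D3(BJ)/def2-SVP in the gas phase. And for the shift, going from B3LYP-D3(BJ)/def2-SVP to M06-2X/def2-TZVP//B3LYP-D3(BJ)/def2-SVP, in electronic energy in the gas phase, raises the barrier, counted from the separated molecules, by 5.5 kcal/mol.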